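The bonds to watch in `N#C[C:4]1(C#N)[CH2:2][N:9]1c1ccc(-c2ccoc2)cc1>>N#C[C-:4](C#N)[N+:9](c1ccc(-c2ccoc2)cc1)=[CH2:2]` are C4-C2 and N9-C2. C4-C2 breaks, and N9-C2 rises to a double bond.

What do the two ends look like? The reactant holds a ring with three members. Its ring atoms are C4, C2 and N9. C4 carries both cyano groups, C2 is a methylene carbon, and N9 carries a phenyl ring with a furan ring at the para position. In the product the ring is open. C4 and N9 stay joined, C4 bears a formal negative charge, N9 bears a formal positive charge, and C2 is the methylene end of the double bond to N9. As drawn, from left to right, this step is a ring opening of an aziridine to an azomethine ylide.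

How high is the saddle point between these two structures? Unless something else is named, an energy here is an electronic energy at ωB97M-V/def2-TZVP on geometries from B3LYP-D3(BJ)/def2-SVP in the gas phase, and a barrier is counted from the reactant at its lowest located minimum. For this ring opening, the calculation arrives at a barrier of 32.2 kcal/mol in electronic energy above the reactant at its lowest located minimum at ωB97M-V/def2-TZVP//B3LYP-D3(BJ)/def2-SVP in the gas phase.

Is that the one number for this saddle point? The minimum at the reactant end of the path offers a second starting point for the count. From that minimum, the computed path has a barrier of 32.1 kcal/mol in electronic energy above the minimum at the reactant end of the path at ωB97M-V/def2-TZVP//B3LYP-D3(BJ)/def2-SVP in the gas phase.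

What happens to the count when the structures stay as they are and the method changes? The barrier in electronic energy above the reactant at its lowest located minimum in the gas phase, always with the saddle point and the minima on both sides as optimised at B3LYP-D3(BJ)/def2-SVP, comes to 24.1 kcal/mol at B3LYP-D3(BJ)/def2-SVP, 24.7 kcal/mol at B3LYP-D3(BJ)/def2-TZVP, 32.0 kcal/mol at M06-2X/6-311+G(d,p) and 32.2 kcal/mol at ωB97M-V/def2-TZVP.

How does each of these compare with the level that supplied the geometries? One comparison keeps the functional: going from B3LYP-D3(BJ)/def2-SVP to B3LYP-D3(BJ)/def2-TZVP//B3LYP-D3(BJ)/def2-SVP, in electronic energy in the gas phase, moves the barrier, counted from the reactant at its lowest located minimum, by 0.6 kcal/mol, which counts as about the same. A second comparison changes the functional and the basis set: going from B3LYP-D3(BJ)/def2-SVP to M06-2X/6-311+G(d,p)//B3LYP-D3(BJ)/def2-SVP, in electronic energy in the gas phase, raises the barrier, counted from the reactant at its lowest located minimum, by 8.0 kcal/mol.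

Where does the step lead, with the ring open and the two charged centres in place?

The step has a 6.2 kcal/mol reaction energy in electronic energy between the minima at the two ends of the path at ωB97M-V/def2-TZVP//B3LYP-D3(BJ)/def2-SVP in the gas phase. The path also carries a -1.9 kcal/mol reaction energy in electronic energy between the minima at the two ends of the path at B3LYP-D3(BJ)/def2-SVP in the gas phase.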